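Take the reaction as drawn, `C/[N:5]=[C:8](C(F)F)/[CH:6]=[C:1](/C)[O:4][C:9](C)=O>>C[N:5](/[C:8](C(F)F)=[CH:6]\[C:1](C)=[O:4])[C:9](C)=O`, and begin with the groups on and next to the reacting atoms. N5 carries a methyl group and stands in a double bond to C8. C8 carries a difluoromethyl group and a single bond to C6. C6 bears one hydrogen and stands in a double bond to C1. C1 carries a methyl group and a single bond to O4. O4 links C1 to C9, and C9 is the carbonyl carbon of an acetyl group, with its own methyl group and its own doubly bonded oxygen. You can therefore trace a chain of five atoms, N5, C8, C6, C1 and O4, with the acetyl group on its oxygen end. As drawn, from left to right, this step is a 1,5-shift of an acyl group from oxygen to nitrogen. Which bonds have to change? Two belong to the acetyl group: N5-C9 forms and O4-C9 breaks. C9 keeps its methyl group and its doubly bonded oxygen. And what happens along the chain? N5-C8 drops to a single bond, C8-C6 rises to a double bond, C6-C1 drops to a single bond, and C1-O4 rises to a double bond. The methyl group on N5, the difluoromethyl group on C8, the hydrogen on C6 and the methyl group on C1 all stay in place. What is new in the product, `C[C:1](=[O:4])/[CH:6]=[C:8](/C(F)F)[N:5](C)[C:9](C)=O`? N5 now bears the acetyl group beside its methyl group and C8, which makes it an amide nitrogen, and O4 is now the doubly bonded oxygen of a ketone at C1. Counted from the reactant at its lowest located minimum: electronic energies, gas phase, geometries from B3LYP-D3(BJ)/def2-SVP throughout. From B3LYP/def2-SVP to B3LYP-D3(BJ)/def2-SVP this step's barrier goes from 7.9 kcal/mol to 7.1 kcal/mol: by -0.8 kcal/mol. The 96 steps of its class computed alike show -2.5 kcal/mol in the median for that change, eight of ten between -4.8 kcal/mol and -0.6 kcal/mol: this step lies inside that span. Add the class's median to a barrier at B3LYP/def2-SVP: in eight of ten or more of these steps the sum lay within 2.3 kcal/mol of the barrier at B3LYP-D3(BJ)/def2-SVP; on a next step of the class allow for as much. For this step the sum is 5.4 kcal/mol and the barrier at B3LYP-D3(BJ)/def2-SVP 7.1 kcal/mol: 1.7 kcal/mol apart, within the allowance; taken as it is, the barrier at B3LYP/def2-SVP misses that at B3LYP-D3(BJ)/def2-SVP by 0.8 kcal/mol; this step is one of the 96 steps counted.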